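`C(CC(O)=O)c1cc[c:8]([c:4]([cH:7]1)-[c:3]1[c:9](cc2c(N(C(C)C)C(CC2(C)C)=O)[cH:1]1)[CH3:5])[O:2]C`

Two ring systems to sort out first. One is a benzene ring fused to a six-membered lactam ring; the nitrogen of that lactam carries an isopropyl group, and the rest of the ring holds a carbonyl, a methylene and a carbon bearing two methyl groups. The other is a lone benzene ring with a methoxy group and a chain of two methylenes ending in a carboxylic acid. A single bond, C4-C3, joins the two systems: `C(CC(O)=O)c1cc[c:8]([c:4]([cH:7]1)-[c:3]1[c:9](cc2c(N(C(C)C)C(CC2(C)C)=O)[cH:1]1)[CH3:5])[O:2]C`

That bond is the moving part, with the lone ring turning about it against the fused system. No bond forms or breaks: this is the passage of two linked aromatic rings through one plane. Start and end share one drawing, with every bond kept. Both geometries and energies were produced by the neural network potential OrbMol v2.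

Of the four atoms beside the axis, C7 bears a hydrogen, C8 bears a methoxy group, C1 bears a hydrogen and C9 bears a methyl group. Labels to keep straight: O2 is the methoxy oxygen, H5 belongs to the methyl group on C9, H7 sits on C7, and H1 sits on C1. The acid chain hangs on the carbon next to C7, pointing away from the turning bond.

The drawing leaves a lot open. Which atoms face each other when the rings share a plane? In the flat form C8 lines up with C1, and C7 with C9. And the other way through? A second flat form, C8 beside C9, was left out.

How far out of line do the rings sit, and how well does the crossing line them up? Before the turn the twist of one ring against the other is about 60°, at the transition state 1°, after the turn about 65°. The torsion C8-C4-C3-C9 is -179° in the transition state.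

How near do the flanking groups come as they pass? Where C8 passes C1, the nearest approach is O2···H1 at 1.88 Å. Where C7 passes C9, the nearest approach is H7···H5 at 1.91 Å.

Does the joining bond stretch at the crossing, and does the ring angle splay to make room? Before the turn C4-C3 is 1.49 Å, at the saddle point 1.51 Å, after the turn 1.49 Å. The angle C8-C4-C3 goes from 121° before the turn to 125° in the transition state and to 121° after the turn. The potential imitates ωB97M-V in def2-TZVPD.

What does the crossing cost, and does either end win? The scale is gas-phase electronic energy, from the starting minimum, unless said otherwise. The passage takes a climb of 12.7 kcal/mol in electronic energy to the saddle point. A single initial conformer underlies the barrier. The second number to note down is 15.2 kcal/mol as the free energy of activation at 298 K (low modes treated after Grimme). End minus start is 0.3 kcal/mol in electronic energy, too little to call one the lower. In free energy at 298 K the end lies at 0.4 kcal/mol against the start.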